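How much does one group change the way a six-membered ring gives up dinitrogen?

The two rings are `COC(OC)[C:4]1=[CH:6][C@@H:8](C)[N:9]=[N:5][CH2:1]1` and `C[C@@H:8]1[CH:6]=[C:4](Br)[CH2:1][N:5]=[N:9]1`. Each holds a nitrogen-nitrogen double bond between N5 and N9. N5 is joined to the methylene carbon C1, and N9 is joined to C8, which carries a methyl group. C6 and C4 complete the ring through their double bond. On the way to the products, C8-N9 breaks and C1-N5 breaks. N5-N9 becomes the triple bond of dinitrogen, C8-C6 rises to a double bond, C4-C1 rises to a double bond and C6-C4 drops to a single bond.

Where does the change sit? It sits on C4, which bears the dimethoxymethyl group in one member and the bromo group in the other. No bond to C4 breaks or forms as drawn, yet two of its ring bonds change order. C4 stands next to C1, an atom that loses its bond to N5, and two bonds from C8.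

Does the barrier respond? Unless something else is named, an energy here is an electronic energy at ωB97M-V/def2-TZVP on geometries from B3LYP-D3(BJ)/def2-SVP in the gas phase, and a barrier is counted from the reactant at its lowest located minimum. In the calculation, from the dimethoxymethyl member to the bromo member the barrier in electronic energy above the reactant at its lowest located minimum at ωB97M-V/def2-TZVP//B3LYP-D3(BJ)/def2-SVP in the gas phase goes down by 2.0 kcal/mol, from 18.2 kcal/mol to 16.2 kcal/mol.

What happens at the saddle point, then? C1 is bonded directly to C4, and the bond to ask about next is C1-N5. How long is it in each member? C1-N5 at the transition state of the bromo member, 1.88 Å, is longer than that bond at the transition state of the dimethoxymethyl member, 1.84 Å.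

What of C8-N9, and of the progress of the two breaking bonds? Bond orders are Wiberg bond orders in the IAO basis, at B3LYP-D3(BJ)/def2-SVP. On this footing, the two members are about the same in the C8-N9 distance, the mean share of their change in bond order that the two breaking bonds have made and the synchronicity, all at the transition state.

How do the two breaking bonds stand against each other within one member? For the dimethoxymethyl member, C8-N9 at the transition state of the dimethoxymethyl member, 1.86 Å, and C1-N5, 1.84 Å, are about the same, and C8-N9 and C1-N5 are about equally far along at the transition state of the dimethoxymethyl member. For the bromo member, C8-N9 at the transition state of the bromo member, 1.83 Å, is shorter than C1-N5, 1.88 Å, and C1-N5 and C8-N9 are about equally far along at the transition state of the bromo member.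

Where on the path does this saddle point lie? Between reactant and products, the transition state is central in both members.

Where does each step end? The products are dinitrogen and a diene, `C=C(/C=C\C)C(OC)OC` in one case and `C=C(Br)/C=C\C` in the other. Computed for these pairs of products, the reaction energy in electronic energy between the separate, relaxed molecules of the two sides at ωB97M-V/def2-TZVP//B3LYP-D3(BJ)/def2-SVP in the gas phase for the bromo member, -35.5 kcal/mol, is lower than that for the dimethoxymethyl member, -33.1 kcal/mol.

One more pair of barriers comes from the method behind the geometries, and the barrier in electronic energy above the reactant at its lowest located minimum at B3LYP-D3(BJ)/def2-SVP in the gas phase for the dimethoxymethyl member, 13.7 kcal/mol, and that for the bromo member, 12.8 kcal/mol, are about the same.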